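Could you take me through this step, and tell me how far its barrier depends on the kind of calculation behind it?

Gladly, and we begin with what is drawn: `FC(F)[C@H:6]1[CH:2]=[CH:3][O:7]1>>FC(F)/[CH:6]=[CH:2]/[CH:3]=[O:7]`. On C6 sit the difluoromethyl group and one hydrogen, and C6 is the one stereocentre of the reactant. The step drawn here, read from left to right, is a four-electron ring opening of a 2H-oxete.

Let us go round the reactant slowly. Its ring has four members: C6, C2, C3 and O7. C6 is the saturated ring carbon, bonded to O7, to C2, to the carbon of the difluoromethyl group and to its hydrogen. That outer carbon carries two fluorine atoms and one hydrogen, and none of its bonds is among those that change. C2 and C3 are the two alkene carbons of the ring, and each carries one hydrogen. C3 is also bonded to O7, and the oxygen therefore holds the ring closed through two single bonds, one to C3 and one to C6.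

Now the changes, bond by bond. O7-C6 breaks, and this is the one bond lost, which leaves the ring open. O7-C3 rises to a double bond. C2-C6 rises to a double bond as well, and C3-C2 drops to a single bond. No two atoms that were apart in the reactant become bonded. The product is an open chain with an aldehyde group at C3, and its new C2-C6 double bond is drawn with E geometry. C6 bears the difluoromethyl group and one hydrogen, and it is a stereocentre no longer.

Geometries from B3LYP-D3(BJ)/def2-SVP; on them electronic energies in the gas phase, barriers from the reactant at its lowest located minimum. Between B3LYP-D3(BJ)/def2-SVP and B3LYP-D3(BJ)/def2-TZVP this step's barrier moves by -1.5 kcal/mol: from 28.0 kcal/mol to 26.5 kcal/mol. Eight of ten of the 206 steps of its class computed alike show a move between -2.4 kcal/mol and -1.3 kcal/mol, with a median of -1.8 kcal/mol: this step lies inside that span. For a next step of this class computed alike: add the class's median to the barrier at B3LYP-D3(BJ)/def2-SVP and allow for 0.6 kcal/mol: in eight of ten or more of these steps the sum lay that near the barrier at B3LYP-D3(BJ)/def2-TZVP. For this step too the sum came within the allowance: 26.2 kcal/mol, 0.3 kcal/mol from its barrier at B3LYP-D3(BJ)/def2-TZVP; without the median added the miss is 1.5 kcal/mol; this step is itself among the 206 steps counted.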